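`C=[CH:3][N:2](O)C[CH:6]=[O:4]`

Four atoms, N2, C3, O4 and C6, make up the ring in which the bonds change at the saddle point. The reactant `C=[CH:3][N:2](O)C[CH:6]=[O:4]` carries on N2 a vinyl group, attached through C3, a hydroxyl group, and a methylene group that leads on to the aldehyde carbon C6 with its oxygen O4. In the product `C=[CH:3][O:4][C@H:6]1C[N:2]1O` the vinyl group stands on O4. N2, the methylene carbon and C6 are now joined in a ring of three atoms. Reading one structure against the other gives the list of changes. N2-C6 forms and closes the small ring. C3-O4 forms and makes the vinyl ether. N2-C3 breaks, and the vinyl carbon leaves nitrogen. C6-O4 drops to a single bond. The hydroxyl group stays on N2 throughout, and the terminal methylene of the vinyl group takes no part in the drawn changes.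

The saddle point and the minima on both sides were optimised at B3LYP-D3(BJ)/def2-SVP in the gas phase; every other level enters as a single point on those geometries. How high is the barrier for moving a vinyl group from nitrogen to oxygen while a ring closes in the same step? By how much does the number differ when the energy is evaluated at another level on the same set of geometries? A convention comes before any energy: what follows is electronic energy at B3LYP-D3(BJ)/def2-SVP in the gas phase wherever nothing else is named, with each barrier counted from the minimum at the reactant end of the path.

For the climb from the reactant minimum to the saddle point, on the geometries optimised at B3LYP-D3(BJ)/def2-SVP, the saddle point's and those of the minima on both sides, the barrier in electronic energy above the minimum at the reactant end of the path in the gas phase comes to 79.3 kcal/mol at B3LYP-D3(BJ)/def2-SVP, 79.7 kcal/mol at B3LYP/def2-SVP and 75.8 kcal/mol at ωB97M-V/def2-TZVP.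

The energy of the step between its two minima is a separate question. The geometry's own level yields a 20.7 kcal/mol reaction energy in electronic energy between the minima at the two ends of the path at B3LYP-D3(BJ)/def2-SVP in the gas phase. Leaving out the dispersion term results in a 20.0 kcal/mol reaction energy in electronic energy between the minima at the two ends of the path at B3LYP/def2-SVP//B3LYP-D3(BJ)/def2-SVP in the gas phase. The third level returns a 17.2 kcal/mol reaction energy in electronic energy between the minima at the two ends of the path at ωB97M-V/def2-TZVP//B3LYP-D3(BJ)/def2-SVP in the gas phase.

The shifts of the barrier against the geometry's own level are taken in the same order of levels. As for the dispersion term, at B3LYP-D3(BJ)/def2-SVP, in electronic energy, the D3(BJ) dispersion term moves the barrier, counted from the minimum at the reactant end of the path, by 0.3 kcal/mol, which counts as about the same. For the third level, in electronic energy in the gas phase, the change from B3LYP-D3(BJ)/def2-SVP to ωB97M-V/def2-TZVP//B3LYP-D3(BJ)/def2-SVP lowers the barrier, counted from the minimum at the reactant end of the path, by 3.5 kcal/mol.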